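`CC(=O)c1ccc([C@H:5]2[CH:4]=[CH:7][CH2:2]2)cc1`

Which bonds have to be made and broken among C2, C4, C5 and C7 in `CC(=O)c1ccc([C@H:5]2[CH:4]=[CH:7][CH2:2]2)cc1>>CC(=O)c1ccc(/[CH:5]=[CH:4]/[CH:7]=[CH2:2])cc1`?

As drawn, from left to right, this step is an electrocyclic ring opening of a cyclobutene.

What is the reactant? It is a molecule with two rings, a four-membered ring and a benzene ring, linked by a single bond. The four carbons of the small ring are C5, C4, C7 and C2, joined in that order, and C2 is bonded back to C5. C4-C7 is the double bond of this ring. C4 and C7 bear one hydrogen each, and C2 is a methylene carbon.

What sits on these carbons beyond the hydrogens? C5 bears one hydrogen and the benzene ring, and it is the one stereocentre of the reactant, drawn with a defined configuration. C4, C7 and C2 carry no substituent. On the benzene ring, an acetyl group stands para to C5, and this group has the same bonds on both sides of the arrow.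

Which bond is lost? C5-C2 breaks. It is the one bond of the four-carbon unit that has no counterpart in the product, and no other bond breaks.

Which bonds change in order? C5-C4 rises to a double bond. C7-C2 rises to a double bond. C4-C7 drops to a single bond. Each of these three links the same pair of atoms in both structures, and no new pair of atoms is joined.

What is new in the product? The four carbons now form an open chain with a methylene end at C2. C5 bears the benzene ring and one hydrogen and is no longer a stereocentre, and C5-C4 is drawn trans.

In this class one molecule passes through the saddle point; level, geometries and harmonic frequencies: B3LYP-D3(BJ)/def2-SVP, gas phase; both barriers count from the reactant at its lowest located minimum. Vibrations keep half a quantum each even at absolute zero: the zero-point energy; its change on the way to the saddle point goes into the barrier. The barrier goes from 27.5 kcal/mol in electronic energy to 25.8 kcal/mol with zero-point energy: by -1.7 kcal/mol. In the 208 reactions counted for this class the median correction is -1.8 kcal/mol, four in five from -2.1 kcal/mol to -1.6 kcal/mol. A margin of 0.3 kcal/mol around the electronic barrier less 1.8 kcal/mol took in at least four in five of these reactions: keep it for a further reaction. What the median correction gives here, 25.7 kcal/mol, misses the computed 25.8 kcal/mol by 0.1 kcal/mol: inside the margin.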